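`CS(=O)(=O)/[CH:4]=[CH:1]/[CH:6]=[CH2:2].C[N:3]=[O:7]>>CS(=O)(=O)[C@@H:4]1[CH:1]=[CH:6][CH2:2][O:7][N:3]1C`

`[CH2:4]=[CH:1][CH:6]=[CH2:2].C[N:3]=[O:7]>>C[N:3]1[CH2:4][CH:1]=[CH:6][CH2:2][O:7]1`

The two reactions shown share their class: either one, taken from left to right as drawn, is a hetero-Diels-Alder reaction of a diene with a heterodienophile.

The methylsulfonyl member and the hydrogen member have the same partner on the left-hand side, with a methyl group on N3 and a double bond between N3 and O7. Each also has a chain of four carbons in the order C4, C1, C6, C2, drawn with double bonds at C4-C1 and C6-C2 and a single bond at C1-C6. The right-hand side of each is one molecule, a ring of six atoms in the sequence N3, C4, C1, C6, C2, O7. Two bonds form, C4-N3 and C2-O7. No link between two atoms is gone as drawn: C4-C1, C6-C2 and N3-O7 each drops to a single bond, and C1-C6 rises to a double bond. The one group that is changed stands on C4: a methylsulfonyl group, bonded through sulfur, in the methylsulfonyl member, and a hydrogen atom in its place in the hydrogen member. On the left-hand side C4 is an end of the chain; on the right-hand side it is the ring carbon bonded to N3, and the group is on it there too. The group thus sits on an atom whose bonds change, three bonds along the carbon chain from C2.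

The level B3LYP-D3(BJ)/def2-SVP and electronic energy are common to the four reaction energies; reaction energies are ranked with their signs, the more negative being the lower, and not ranked at 1.0 kcal/mol or less apart; either member's reaction energy is a difference between the separate, relaxed molecules of the two sides: right-hand side less left-hand side; in the solvent model no structure is relaxed again: reactants and products stand as optimised in the gas phase.

The methylsulfonyl member has a reaction energy of -38.0 kcal/mol in the gas phase, the hydrogen member one of -36.1 kcal/mol; the difference comes to 1.9 kcal/mol, and the lower value belongs to the methylsulfonyl member.

In a conductor-like polarizable continuum model of toluene the methylsulfonyl member shows a reaction energy of -37.1 kcal/mol, the hydrogen member one of -35.3 kcal/mol, so that the methylsulfonyl member lies 1.8 kcal/mol lower.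

Subtracting the methylsulfonyl member's reaction energy from the hydrogen member's gives the energy of a formal exchange: the hydrogen member's reaction forwards, the methylsulfonyl member's backwards.

The methylsulfonyl member's reaction energy shifts by +0.9 kcal/mol between the gas phase and the conductor-like model of toluene; the hydrogen member's shifts by +0.8 kcal/mol: the difference goes from +1.9 kcal/mol to +1.8 kcal/mol, a change of 0.1 kcal/mol.

From 470 reactions of this class 479 pairs were formed and counted: signs aside, the median is 1.1 kcal/mol for a reaction energy's shift and 0.3 kcal/mol for a difference's change, and 0.7 kcal/mol bounds the change in eight pairs out of ten; a lower member is named in the gas phase in 337 pairs; in the conductor-like model of toluene that member stays lower in 324, gives way in none, and the call is too close in 13; that count includes this pair.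

For a pair of the class that was not counted, the difference in the conductor-like model of toluene can be put equal to the one in the gas phase, a rule that is off by 0.7 kcal/mol or less eight times out of ten; of the 337 ranked pairs the ranking survives in 324; the 0.3 kcal/mol of a difference compares with 1.1 kcal/mol for a reaction energy on its own: at least double; the accuracy of the continuum model is not what these counts test.

The rule, applied to this pair, misses by 0.1 kcal/mol, within the 0.7 kcal/mol allowed; in the gas phase as in the conductor-like model of toluene, the lower reaction energy belongs to the methylsulfonyl member.

How often such an estimate holds was counted on some computed cases of the class; for further cases it may hold less often.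

With the geometries unchanged, a better level, ωB97M-V/def2-TZVP, gives gas-phase reaction energies of -33.7 kcal/mol for the methylsulfonyl member and -35.2 kcal/mol for the hydrogen member. By those values the hydrogen member has the lower reaction energy, the reverse of the order found above. In toluene, by the same solvent shifts as above, they become -32.8 kcal/mol for the methylsulfonyl member and -34.4 kcal/mol for the hydrogen member, so there the hydrogen member has the lower reaction energy, the reverse of the order found above.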